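We start with the frontier orbitals of the two molecules on the board. Partner A is `C[C:9](C)=[O+:1][O-:4]`, which bears O1, O4 and C9, and partner B is `CC(C)(C)C[NH2:5]`, which bears H5 and N5. On the left we write the HOMO of partner A at -6.0 eV at B3LYP-D3(BJ)/def2-SVP and the LUMO of partner A at -1.6 eV at B3LYP-D3(BJ)/def2-SVP. On the right we write the HOMO of partner B at -6.2 eV at B3LYP-D3(BJ)/def2-SVP and the LUMO of partner B at 1.1 eV at B3LYP-D3(BJ)/def2-SVP. Which crosswise pairing of these orbitals lies closer? Here, the gap from the HOMO of partner B to the LUMO of partner A at B3LYP-D3(BJ)/def2-SVP, 4.6 eV, is smaller than the gap from the HOMO of partner A to the LUMO of partner B at B3LYP-D3(BJ)/def2-SVP, 7.1 eV.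

Now let us draw the whole step: `C[C:9](C)=[O+:1][O-:4].CC(C)(C)C[NH2:5]>>CC(C)(C)C[NH:5][C:9](C)(C)[O:1][OH:4]`. As drawn, from left to right, this step is an addition of an N-H bond across a carbonyl oxide. We read the bonds off the drawing. C9-N5 forms, O4-H5 forms and N5-H5 breaks, which makes two bonds formed and one broken, while C9-O1 drops to a single bond. C9 carries two methyl groups and O1 bears the formal positive charge, with the formal negative charge on the neighbouring O4. N5 carries two hydrogens and a methylene group, and that methylene group joins a carbon with three methyl groups. The hydrogen H5 has to travel from N5 to O4, and the nitrogen has to reach C9. Does the nitrogen arrive while H5 still sits on N5? Does one event wait for the other, with an intermediate between them?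

We turn to the saddle point, which has lengths of 2.09 Å for C9-N5 and 1.80 Å for O4-H5 and 1.05 Å for N5-H5 at the transition state. For the bond that has to break, we set beside this an N5-H5 distance of 1.03 Å at the reactant end of the path. Charges are IAO charges and bond orders are Wiberg bond orders in the IAO basis, at B3LYP-D3(BJ)/def2-SVP. How far has each bond come? We find a C9-N5 bond order of 0.34 at the transition state, an O4-H5 bond order of 0.12 and an N5-H5 bond order of 0.79. In terms of progress, C9-N5 stands at 34% of its change in bond order, and O4-H5 stands at 8% of its change in bond order. The three forming and breaking bonds have made 17% of their change in bond order on average, and the transition state is early. What about the sequence? Along the path O4-H5 lags behind C9-N5. As for the shape of the path, the path runs in two stages through a single transition state, with no minimum between them.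

Which partner gives electrons at this point? Partner B has given up 0.20 e of charge at the transition state, and partner A has taken up 0.20 e of charge at the transition state. On the nitrogen we compare a charge of -0.56 e on N5 at the reactant end of the path with a charge of -0.44 e on N5 at the transition state.

Now we come to energies: energies are given in electronic energy at ωB97M-V/def2-TZVP//B3LYP-D3(BJ)/def2-SVP in the gas phase and a barrier is counted from the separated molecules, unless something else is named. What does it cost to bend each partner into shape? In the calculation, the electronic distortion energy of partner A at B3LYP-D3(BJ)/def2-SVP in the gas phase, 14.2 kcal/mol, is larger than that of partner B, 1.9 kcal/mol. Set against that cost stands an electronic interaction energy of -23.7 kcal/mol between the two distorted partners at the transition state at B3LYP-D3(BJ)/def2-SVP in the gas phase.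

How high is the barrier? Counting from the two starting points, we arrive at a -4.8 kcal/mol barrier in electronic energy above the separated molecules at ωB97M-V/def2-TZVP//B3LYP-D3(BJ)/def2-SVP in the gas phase, and beside it stands a 4.1 kcal/mol barrier in electronic energy above the complex of the two partners at ωB97M-V/def2-TZVP//B3LYP-D3(BJ)/def2-SVP in the gas phase. The separated molecules first bind to a complex that lies 8.9 kcal/mol below them; the saddle point lies above that complex and below the separated molecules: hence the minus sign.

Where does the step end? The calculation places the end of the step at a reaction energy that comes to -43.6 kcal/mol in electronic energy between the separate, relaxed molecules of the two sides at ωB97M-V/def2-TZVP//B3LYP-D3(BJ)/def2-SVP in the gas phase.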